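`Cl[C:9]#[N+:4][N-:2]c1ccccc1.C[C:3](CO)=[CH2:7]`

Two bonds have to be made, C9-C7 and N2-C3, and the drawing has none that must be broken outright. Trust nothing until the structures are on the table: `Cl[C:9]#[N+:4][N-:2]c1ccccc1.C[C:3](CO)=[CH2:7]>>C[C@:3]1(CO)[N:2](c2ccccc2)[N:4]=[C:9](Cl)[CH2:7]1`. The step drawn here, read from left to right, is a 1,3-dipolar cycloaddition of a nitrile imine to an alkene.

Read the left side atom by atom. In `Cl[C:9]#[N+:4][N-:2]c1ccccc1`, C9 carries the chlorine and is drawn triple-bonded to N4, which has the formal positive charge; N4 is joined to N2, which has the formal negative charge and the phenyl group. In `C[C:3](CO)=[CH2:7]`, C3 carries a methyl group and a hydroxymethyl group and is double-bonded to the methylene end C7. On the right, C3, N2, N4, C9 and C7 make a ring of five atoms. C7-C3 drops to a single bond there, and C9-N4 is drawn double. C9 keeps its chlorine, and N2 keeps its phenyl group.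

The drawing says which atoms end up joined. It is silent on the place of the transition state and on the order in which the two new bonds change; for those the calculation has to speak. The ground rules come now: unless something else is named, barriers are counted from the complex of the two partners and given in electronic energy, in the gas phase, at B3LYP-D3(BJ)/def2-SVP. Also, bond orders are Wiberg bond orders in the IAO basis.

How far apart do C9 and C7 stand at the near end of the stretch in which these bonds change, and N2 and C3? 1% of the way along the stretch of the path in which the bonds change, the electronic energy at B3LYP-D3(BJ)/def2-SVP in the gas phase lies 3.1 kcal/mol above the complex of the two partners; C9-C7 measures 2.68 Å (bond order 0.07), N2-C3 measures 3.01 Å (0.04). Where does the transition state lie? The transition state lies at 21% of the stretch of the path in which the bonds change. How high is it? The calculation finds a barrier that comes to 4.2 kcal/mol above the complex of the two partners, in electronic energy at B3LYP-D3(BJ)/def2-SVP in the gas phase. Right beside that stands a barrier that comes to 7.1 kcal/mol above the complex of the two partners, in electronic energy at ωB97M-V/def2-TZVP//B3LYP-D3(BJ)/def2-SVP in the gas phase. How much of the change in bond order do the two forming bonds show at that point? The two forming bonds have made 15% of their change in bond order at the transition state, on average: by that measure (under 40% early, over 60% late) it is early; where it lies on the way, in per cent of the stretch, is another measure.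

Past the transition state, what do C9-C7 and N2-C3 measure, and where is the energy? 76% of the way along the stretch of the path in which the bonds change, the electronic energy at B3LYP-D3(BJ)/def2-SVP in the gas phase lies 29.8 kcal/mol below the complex of the two partners; C9-C7 measures 1.55 Å (bond order 0.96), N2-C3 measures 2.13 Å (0.56). From the point at 76% of that stretch the energy has 31.2 kcal/mol yet to fall to the minimum at the product end of the path. The calculation gives a -61.0 kcal/mol reaction energy between the minima at the two ends of the path, in electronic energy at B3LYP-D3(BJ)/def2-SVP in the gas phase.

Do C9-C7 and N2-C3 change together or one after the other? Along the path C9-C7 changes before N2-C3. Where on the stretch does each of them reach the midpoint of its change? C9-C7 is half changed at 39% of the stretch of the path in which the bonds change, and N2-C3 is half changed at 65% of that stretch. The path has a single stage. B3LYP-D3(BJ)/def2-SVP puts this step's reaction energy too high: on the same geometries ωB97M-V/def2-TZVP gives -71.9 kcal/mol.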